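I write the step down and read it: `CCC[C:1]#[N+:9][N-:4][CH:7]=[CH2:6]>>CCC[C:1]1=[N:9][N:4]=[CH:7][CH2:6]1`. C1 carries a propyl chain and is drawn with a triple bond to N9. N9 bears the formal positive charge. N4, bonded to N9, bears the formal negative charge. N4 also carries a vinyl group, with C7 on the nitrogen and C6 as the methylene end. So C1 and C6 stand at the two ends of one open chain of five atoms.

As drawn, from left to right, this step is a 1,5-electrocyclisation of an N-vinyl nitrile imine.

I go through the bonds. C1-C6 forms. N4-C7 rises to a double bond. C7-C6 drops to a single bond. C1-N9 is drawn double on the right. The drawn product holds a ring of five atoms, and I find no formal charges left in it.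

Now my questions. How high is the barrier to this closure? What becomes of that number when I count another kind of energy? What do other levels make of the same geometries? What does a continuum medium do to it? Where does the step end?

I fix my terms: the level is ωB97M-V/def2-TZVP//B3LYP-D3(BJ)/def2-SVP in the gas phase and the energies are given in electronic energy, unless something else is named; a barrier is counted from the reactant at its lowest located minimum. The calculation gives a barrier of 14.7 kcal/mol in electronic energy above the reactant at its lowest located minimum at ωB97M-V/def2-TZVP//B3LYP-D3(BJ)/def2-SVP in the gas phase. That is my starting number.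

I move away from the bare electronic energy one term at a time. Zero-point energy is the vibrational energy that a molecule keeps even in its vibrational ground state. Adding it, I have a barrier of 13.7 kcal/mol in electronic energy with zero-point energy above the reactant at its lowest located minimum at ωB97M-V/def2-TZVP//B3LYP-D3(BJ)/def2-SVP in the gas phase. Enthalpy is the next kind, and there I have a barrier of 13.1 kcal/mol in enthalpy above the reactant at its lowest located minimum at ωB97M-V/def2-TZVP//B3LYP-D3(BJ)/def2-SVP in the gas phase. Free energy comes after that, as a barrier of 14.5 kcal/mol in free energy (harmonic, 1 atm) above the reactant at its lowest located minimum at ωB97M-V/def2-TZVP//B3LYP-D3(BJ)/def2-SVP in the gas phase. I treat the low modes differently and get a barrier of 14.3 kcal/mol in free energy (low modes after Grimme, 1 atm) above the reactant at its lowest located minimum at ωB97M-V/def2-TZVP//B3LYP-D3(BJ)/def2-SVP in the gas phase. I switch the standard state on the harmonic number and reach a barrier of 14.5 kcal/mol in free energy (harmonic, 1 M) above the reactant at its lowest located minimum at ωB97M-V/def2-TZVP//B3LYP-D3(BJ)/def2-SVP in the gas phase. The same switch on the other treatment brings a barrier of 14.3 kcal/mol in free energy (low modes after Grimme, 1 M) above the reactant at its lowest located minimum at ωB97M-V/def2-TZVP//B3LYP-D3(BJ)/def2-SVP in the gas phase.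

I go back to electronic energy and vary the level. With the saddle point and the minima on both sides kept as optimised at B3LYP-D3(BJ)/def2-SVP, the barrier in electronic energy above the reactant at its lowest located minimum in the gas phase comes to 18.6 kcal/mol at B3LYP-D3(BJ)/def2-SVP, 17.3 kcal/mol at B3LYP-D3(BJ)/def2-TZVP, 18.5 kcal/mol at M06-2X/def2-TZVP, 17.3 kcal/mol at ωB97X-D/def2-TZVP and 14.7 kcal/mol at ωB97M-V/def2-TZVP.

I take each one against the level of the geometry. Going from B3LYP-D3(BJ)/def2-SVP to B3LYP-D3(BJ)/def2-TZVP//B3LYP-D3(BJ)/def2-SVP, in electronic energy in the gas phase, lowers the barrier, counted from the reactant at its lowest located minimum, by 1.3 kcal/mol. On to the next: going from B3LYP-D3(BJ)/def2-SVP to M06-2X/def2-TZVP//B3LYP-D3(BJ)/def2-SVP, in electronic energy in the gas phase, moves the barrier, counted from the reactant at its lowest located minimum, by 0.1 kcal/mol, which counts as about the same. The remaining comparison is this: going from B3LYP-D3(BJ)/def2-SVP to ωB97X-D/def2-TZVP//B3LYP-D3(BJ)/def2-SVP, in electronic energy in the gas phase, lowers the barrier, counted from the reactant at its lowest located minimum, by 1.3 kcal/mol.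

The continuum media come last. Going from the gas phase to the SMD (solvation model based on density) continuum model of acetonitrile at B3LYP-D3(BJ)/def2-SVP, in electronic energy, moves the barrier, counted from the reactant at its lowest located minimum, by 0.8 kcal/mol, which counts as about the same. I turn to the other solvent. Going from the gas phase to a conductor-like polarizable continuum model of toluene at B3LYP-D3(BJ)/def2-SVP, in electronic energy, moves the barrier, counted from the reactant at its lowest located minimum, by 0.5 kcal/mol, which counts as about the same. One model of it remains. Going from the gas phase to the SMD (solvation model based on density) continuum model of toluene at B3LYP-D3(BJ)/def2-SVP, in electronic energy, moves the barrier, counted from the reactant at its lowest located minimum, by 0.1 kcal/mol, which counts as about the same.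

Now I look at where the step leads. The ring closure has a reaction energy of -37.5 kcal/mol in electronic energy between the minima at the two ends of the path at B3LYP-D3(BJ)/def2-SVP in the gas phase. It has a reaction energy of -48.6 kcal/mol in electronic energy between the minima at the two ends of the path at ωB97M-V/def2-TZVP//B3LYP-D3(BJ)/def2-SVP in the gas phase.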